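Start with what you can read off the drawing: `C/[C:3](=[N:7]\c1ccccc1)[N-:1][N+:8]#[C:5]c1ccco1>>C[c:3]1[n:7](-c2ccccc2)[c:5](-c2ccco2)[n:8][n:1]1`. Look at the reacting atoms and their neighbours. C5 carries a furan ring and is triple-bonded to N8, which bears the formal plus charge. N1, with the formal minus charge, links N8 to C3. C3 carries a methyl group and is double-bonded to N7, and N7 carries a phenyl ring. Follow that chain: N7, C3, N1, N8, C5, five atoms in a row. What has to happen? C5-N7 forms, and that new bond joins the two ends of the chain. The product is drawn as a neutral ring of five atoms, with the furan, methyl and phenyl groups still attached. Written with alternating bonds, N1-C3 rises to a double bond, C3-N7 drops to a single bond and C5-N8 drops to a double bond. As drawn, from left to right, this step is a ring closure of an N-imidoyl nitrile imine to a 4H-1,2,4-triazole.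

So what is open here? How high is the saddle point above the open-chain reactant? How much does that figure depend on the method you choose? How does it respond when a solvent model surrounds the molecule? And where does the step end up? Keep in mind that one saddle point can be quoted as several different barriers, all correct, so ask of every figure what it is.

We need an agreed reference for what follows: energies are given in electronic energy at ωB97M-V/def2-TZVP//B3LYP-D3(BJ)/def2-SVP in the gas phase and a barrier is counted from the minimum at the reactant end of the path, unless something else is named. On that footing, the ring closure has a barrier of 2.9 kcal/mol above the minimum at the reactant end of the path, in electronic energy at ωB97M-V/def2-TZVP//B3LYP-D3(BJ)/def2-SVP in the gas phase.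

Now keep the geometries and swap the method. What do you get? One set of structures, the saddle point and the minima on both sides as optimised at B3LYP-D3(BJ)/def2-SVP, gives a barrier in electronic energy above the minimum at the reactant end of the path in the gas phase of 3.8 kcal/mol at B3LYP-D3(BJ)/def2-SVP, 4.1 kcal/mol at B3LYP/6-31G(d), 5.4 kcal/mol at M06-2X/def2-TZVP, 3.7 kcal/mol at PBE0-D3(BJ)/def2-TZVP and 2.9 kcal/mol at ωB97M-V/def2-TZVP. Next, set the results against the level that produced the geometries, and take them in turn. With B3LYP-D3(BJ)/def2-SVP as the reference, B3LYP/6-31G(d)//B3LYP-D3(BJ)/def2-SVP moves the barrier, counted from the minimum at the reactant end of the path, by no more than 0.3 kcal/mol, in electronic energy in the gas phase: the two values count as about the same. What about the second comparison? With B3LYP-D3(BJ)/def2-SVP as the reference, M06-2X/def2-TZVP//B3LYP-D3(BJ)/def2-SVP gives a barrier, counted from the minimum at the reactant end of the path, that is 1.6 kcal/mol higher, in electronic energy in the gas phase. And the third? With B3LYP-D3(BJ)/def2-SVP as the reference, PBE0-D3(BJ)/def2-TZVP//B3LYP-D3(BJ)/def2-SVP moves the barrier, counted from the minimum at the reactant end of the path, by no more than 0.1 kcal/mol, in electronic energy in the gas phase: the two values count as about the same.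

What does a surrounding medium do to the barrier? Take one solvent with both continuum models. At B3LYP-D3(BJ)/def2-SVP, in electronic energy, a conductor-like polarizable continuum model of acetonitrile in place of the gas phase moves the barrier, counted from the minimum at the reactant end of the path, by 0.1 kcal/mol: the two values count as about the same, and at B3LYP-D3(BJ)/def2-SVP, in electronic energy, the SMD (solvation model based on density) continuum model of acetonitrile in place of the gas phase moves the barrier, counted from the minimum at the reactant end of the path, by 0.1 kcal/mol: the two values count as about the same. Now the second solvent, again with both models. At B3LYP-D3(BJ)/def2-SVP, in electronic energy, a conductor-like polarizable continuum model of toluene in place of the gas phase moves the barrier, counted from the minimum at the reactant end of the path, by 0.1 kcal/mol: the two values count as about the same, and at B3LYP-D3(BJ)/def2-SVP, in electronic energy, the SMD (solvation model based on density) continuum model of toluene in place of the gas phase moves the barrier, counted from the minimum at the reactant end of the path, by 0.1 kcal/mol: the two values count as about the same.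

Where does the step lead, then? The closure shows a reaction energy of -52.5 kcal/mol between the minima at the two ends of the path, in electronic energy at B3LYP-D3(BJ)/def2-SVP in the gas phase. The step has a reaction energy of -60.8 kcal/mol between the minima at the two ends of the path, in electronic energy at ωB97M-V/def2-TZVP//B3LYP-D3(BJ)/def2-SVP in the gas phase.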